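`CC(C)(C(F)(F)F)[C:9]#[CH:3].C[S:1][OH:6]>>CC(C)(C(F)(F)F)/[CH:9]=[CH:3]/[S@:1](C)=[O:6]`

`CC(C)(c1cccc(Cl)c1)[C:9]#[CH:3].C[S:1][OH:6]>>CC(C)(c1cccc(Cl)c1)/[CH:9]=[CH:3]/[S@:1](C)=[O:6]`

As drawn, from left to right, either reaction is a syn addition of a sulfenic acid to an alkyne over five centres, giving the vinyl sulfoxide.

Same in both: the partner and the reacting alkyne end. In the trifluoromethyl member and the 3-chlorophenyl member alike, the partner is the sulfenic acid `C[S:1][OH:6]`, with a methyl group and O6 on S1, and H6 on O6. Each alkyne is terminal. C3 is the end carbon, still carrying its own hydrogen, and C9 is the inner alkyne carbon, bonded to a quaternary carbon with two methyl groups on it.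

The bond changes are shared by both members. O6-H6 breaks, C9-H6 forms and C3-S1 forms: H6 passes from oxygen to C9, and sulfur ends up on C3. C9-C3 is a triple bond in the alkyne and a double bond in the product. O6 stays on S1, drawn with a single bond in the acid and a double bond in the sulfoxide.

The one change is the fourth substituent on the quaternary carbon. In the trifluoromethyl member it is a carbon bearing three fluorines. In the 3-chlorophenyl member it is a benzene ring joined through one ring carbon, with chlorine in the meta position. This group sits on no reacting atom: the quaternary carbon stands between it and C9.

Each product is a vinyl sulfoxide. C3 carries S1, C9 carries the former H6 and the quaternary carbon, and S1 carries its methyl group and O6. Both are drawn with S1 and the quaternary carbon trans across the double bond.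

Both levels use one set of geometries, optimised at B3LYP-D3(BJ)/def2-SVP; the kind of energy and the medium stay the same throughout: electronic energy, in the gas phase; either member's barrier starts from the separated molecules; gaps of 1.0 kcal/mol or less are left uncalled. At B3LYP/def2-SVP one finds a barrier of 13.2 kcal/mol for the trifluoromethyl member and of 15.6 kcal/mol for the 3-chlorophenyl member; between the two lies a gap of 2.4 kcal/mol, the trifluoromethyl member being the lower. The trifluoromethyl member comes to a barrier of 7.3 kcal/mol at B3LYP-D3(BJ)/def2-SVP, the 3-chlorophenyl member to one of 8.5 kcal/mol, a gap of 1.2 kcal/mol with the trifluoromethyl member as the lower. Going from B3LYP/def2-SVP to B3LYP-D3(BJ)/def2-SVP, the barrier of the trifluoromethyl member moves by -5.9 kcal/mol, that of the 3-chlorophenyl member by -7.1 kcal/mol; the gap between the two, counted as the 3-chlorophenyl member's barrier less the trifluoromethyl member's, changes from +2.4 kcal/mol to +1.2 kcal/mol, by 1.2 kcal/mol. Taking the counted pairs of the class together, 212 pairs of 169 reactions, by size, the median move is 6.9 kcal/mol for a barrier and 0.5 kcal/mol for a gap, and eight gaps of ten move by 1.2 kcal/mol or less; the order that is called at B3LYP/def2-SVP, in 98 pairs, stands at B3LYP-D3(BJ)/def2-SVP in 79, is turned round in none and is too close to call in 19; this pair is among those counted. Should a further pair of this class come up, the gap at B3LYP-D3(BJ)/def2-SVP is estimated as the gap at B3LYP/def2-SVP, plus or minus 1.2 kcal/mol in eight cases of ten; against a gap's 0.5 kcal/mol, a barrier's own median move is 6.9 kcal/mol: twice as much or more; the 1.2 kcal/mol comes from the spread of the gaps' moves and says nothing of the error of either level. Here the gap moves by 1.2 kcal/mol, which is within the allowance of 1.2 kcal/mol; the order of the two holds, with the trifluoromethyl member the lower at B3LYP/def2-SVP as at B3LYP-D3(BJ)/def2-SVP.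

How often such an estimate holds was counted on some computed cases of the class; for further cases it may hold less often.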